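`Cl/[CH:2]=[CH:1]/[CH:5]=[CH2:7].CC(C)[CH:9]=[O:3]`

Across five dienes that differ in the group on C2, each closing a ring with the same aldehyde, which quantity changes from member to member along with the barrier?

Two bonds have to be made in every member: C7-C9, between the methylene end of the diene and the carbonyl carbon, and C2-O3, between the other end of the diene and the carbonyl oxygen. No bond is broken outright as drawn. C7-C5 drops to a single bond, C1-C2 drops to a single bond and C9-O3 drops to a single bond, while C5-C1 rises to a double bond. The reacting atoms C7, C5, C1, C2, O3 and C9 form a ring of six atoms at the transition state. For the chloro member the whole step is `Cl/[CH:2]=[CH:1]/[CH:5]=[CH2:7].CC(C)[CH:9]=[O:3]>>CC(C)[C@H:9]1[CH2:7][CH:5]=[CH:1][C@H:2](Cl)[O:3]1`. The drawn product is a ring of six members with one oxygen in it, and the isopropyl group stands on C9.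

The aldehyde is `CC(C)[CH:9]=[O:3]` throughout. What varies is the diene: `[CH2:7]=[CH:5]/[CH:1]=[CH:2]/Cl` in the chloro member, `[CH2:7]=[CH:5][CH:1]=[CH2:2]` in the hydrogen member, `[CH2:7]=[CH:5]/[CH:1]=[CH:2]/Br` in the bromo member, `[CH2:7]=[CH:5]/[CH:1]=[CH:2]/C#N` in the cyano member and `[CH2:7]=[CH:5]/[CH:1]=[CH:2]/F` in the fluoro member. The varied group stands on C2, directly on an atom of the new C2-O3 bond and at the opposite end of the four-carbon chain from C7. As drawn, the members fall into three groups. In the chloro, bromo and fluoro members one halogen atom stands on C2. In the cyano member a carbon triply bonded to nitrogen stands there. In the hydrogen member C2 is a methylene end, as C7 is. In the four members with a group other than hydrogen, C2 of the product bears O3 and that group on one carbon.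

How high is the climb to the transition state? What follows is electronic energy at ωB97M-V/def2-TZVP on geometries from B3LYP-D3(BJ)/def2-SVP in the gas phase wherever nothing else is named, with each barrier counted from the separated molecules. The members are compared by their exo transition states, and the endo ones are left out. The lowest barrier in electronic energy above the separated molecules at ωB97M-V/def2-TZVP//B3LYP-D3(BJ)/def2-SVP in the gas phase in the series is 24.2 kcal/mol, for the fluoro member. Against that, the highest barrier in electronic energy above the separated molecules at ωB97M-V/def2-TZVP//B3LYP-D3(BJ)/def2-SVP in the gas phase in the series is 29.9 kcal/mol, for the cyano member. Of the remaining members, the barrier in electronic energy above the separated molecules at ωB97M-V/def2-TZVP//B3LYP-D3(BJ)/def2-SVP in the gas phase for the hydrogen member, 27.9 kcal/mol, is higher than that for the chloro member, 26.5 kcal/mol. With bromine on C2 the calculation arrives at a barrier of 27.0 kcal/mol in electronic energy above the separated molecules at ωB97M-V/def2-TZVP//B3LYP-D3(BJ)/def2-SVP in the gas phase for the bromo member. The five members span a range of 5.7 kcal/mol between the lowest and the highest value of the barrier in electronic energy above the separated molecules at ωB97M-V/def2-TZVP//B3LYP-D3(BJ)/def2-SVP in the gas phase in the series.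

The quantity to place beside these barriers now is the energy of the whole step, from the separated molecules to the ring. In rising order of the reaction energy in electronic energy between the separate, relaxed molecules of the two sides at ωB97M-V/def2-TZVP//B3LYP-D3(BJ)/def2-SVP in the gas phase: the fluoro member, -36.2 kcal/mol; the bromo member, -33.2 kcal/mol, and the chloro member, -32.3 kcal/mol, about the same; the hydrogen member, -26.7 kcal/mol; the cyano member, -23.4 kcal/mol. Does the reaction energy go along with the barrier here? Among the five members, in every pair that differs in both, the lower barrier in electronic energy above the separated molecules at ωB97M-V/def2-TZVP//B3LYP-D3(BJ)/def2-SVP in the gas phase goes with the lower reaction energy between the separate, relaxed molecules of the two sides.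

The next quantity sits on C2 itself, the atom that bears the varied group. By bond order is meant the Wiberg bond order in the IAO basis, by charge the IAO charge, at B3LYP-D3(BJ)/def2-SVP. What charge does C2 carry at the transition state in each member? In rising order of the charge on C2 at the transition state: the hydrogen member, -0.12 e; the bromo member, -0.07 e; the cyano member, -0.04 e; the chloro member, -0.01 e; the fluoro member, 0.30 e. Does the charge on C2 go along with the barrier? Among the five members, in six of the eight pairs that differ in both, the lower barrier in electronic energy above the separated molecules at ωB97M-V/def2-TZVP//B3LYP-D3(BJ)/def2-SVP in the gas phase goes with the more positive charge on C2 at the transition state, in the other two with the more negative.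

Now the place of each transition state along the step. The transition state of the chloro member is early, and the transition state of the bromo member is early. In the same way, the transition state of the fluoro member is early. The transition state of the hydrogen member is central, and the transition state of the cyano member is central.

How long are the two new bonds in the optimised structures? The saddle points show lengths of 2.00 Å for C7-C9 and 2.06 Å for C2-O3 at the transition state of the chloro member and lengths of 2.06 Å for C7-C9 and 2.02 Å for C2-O3 at the transition state of the hydrogen member. The same two distances come to lengths of 2.00 Å for C7-C9 and 2.06 Å for C2-O3 at the transition state of the bromo member and lengths of 1.97 Å for C7-C9 and 2.06 Å for C2-O3 at the transition state of the cyano member. The remaining saddle point has lengths of 2.06 Å for C7-C9 and 2.03 Å for C2-O3 at the transition state of the fluoro member. In the chloro and bromo members, which of the two new bonds has come further? At the transition state of the chloro member, C2-O3 is less advanced than C7-C9, and at the transition state of the bromo member, C2-O3 is less advanced than C7-C9. Does the C7-C9 distance at the transition state go along with the barrier? Among the five members, in four of the five pairs that differ in both, the lower barrier in electronic energy above the separated molecules at ωB97M-V/def2-TZVP//B3LYP-D3(BJ)/def2-SVP in the gas phase goes with the longer C7-C9 distance at the transition state, in the other one with the shorter; in three further pairs the barrier differs though that distance does not.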